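`CCC(=O)[C@@H:6]1[CH2:7][C:3](OC)=[N:8]1`

Let's start with the bonds that have to be made and broken, C7-C6, C7-C3, N8-C6 and C3-N8, all four of them in the ring of `CCC(=O)[C@@H:6]1[CH2:7][C:3](OC)=[N:8]1>>CCC(=O)/[CH:6]=[N:8]/[C:3](OC)=[CH2:7]`. Nothing new is made between atoms that were apart. C7-C6 breaks. C7-C3 rises to a double bond, N8-C6 rises to a double bond, and C3-N8 drops to a single bond. The ring as drawn has four atoms, with the propanoyl group on C6 and the methoxy group on C3. On the open side, the chain runs from the methylene end C7 through C3 and N8 to C6. As drawn, from left to right, this step is a four-electron ring opening of a 1-azetine.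

We have two questions for the board. How high is the saddle point between these two structures, and how far does that number differ from level to level? The saddle point and the minima on both sides are optimised at B3LYP-D3(BJ)/def2-SVP, and every other level here is a single point on those geometries. What follows is electronic energy at B3LYP-D3(BJ)/def2-SVP in the gas phase wherever nothing else is named, with each barrier counted from the reactant at its lowest located minimum.

We begin with the two levels whose names open as the geometry's own does. In electronic energy in the gas phase, the change from B3LYP-D3(BJ)/def2-SVP to B3LYP/6-31G(d)//B3LYP-D3(BJ)/def2-SVP moves the barrier, counted from the reactant at its lowest located minimum, by 0.6 kcal/mol, which counts as about the same. Next on our list, in electronic energy in the gas phase, the change from B3LYP-D3(BJ)/def2-SVP to B3LYP-D3(BJ)/def2-TZVP//B3LYP-D3(BJ)/def2-SVP moves the barrier, counted from the reactant at its lowest located minimum, by 1.0 kcal/mol, which counts as about the same. Now we take the three levels with other names. For the opening one of these, in electronic energy in the gas phase, the change from B3LYP-D3(BJ)/def2-SVP to M06-2X/def2-TZVP//B3LYP-D3(BJ)/def2-SVP raises the barrier, counted from the reactant at its lowest located minimum, by 4.9 kcal/mol. Then, in electronic energy in the gas phase, the change from B3LYP-D3(BJ)/def2-SVP to ωB97M-V/def2-TZVP//B3LYP-D3(BJ)/def2-SVP raises the barrier, counted from the reactant at its lowest located minimum, by 5.3 kcal/mol. Closing the row, in electronic energy in the gas phase, the change from B3LYP-D3(BJ)/def2-SVP to ωB97X-D/6-311+G(d,p)//B3LYP-D3(BJ)/def2-SVP raises the barrier, counted from the reactant at its lowest located minimum, by 5.9 kcal/mol.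

And the barriers themselves, in that order of levels? On the geometries optimised at B3LYP-D3(BJ)/def2-SVP, the saddle point's and those of the minima on both sides, the barrier in electronic energy above the reactant at its lowest located minimum in the gas phase comes to 34.1 kcal/mol at B3LYP-D3(BJ)/def2-SVP, 34.6 kcal/mol at B3LYP/6-31G(d), 33.1 kcal/mol at B3LYP-D3(BJ)/def2-TZVP, 39.0 kcal/mol at M06-2X/def2-TZVP, 39.4 kcal/mol at ωB97M-V/def2-TZVP and 40.0 kcal/mol at ωB97X-D/6-311+G(d,p).

What separates the ring and the open chain themselves? For these two sides we write down a reaction energy in electronic energy between the separate, relaxed molecules of the two sides at B3LYP-D3(BJ)/def2-SVP in the gas phase that comes to -1.7 kcal/mol. Beside it stands a reaction energy in electronic energy between the separate, relaxed molecules of the two sides at B3LYP/6-31G(d)//B3LYP-D3(BJ)/def2-SVP in the gas phase that comes to -0.7 kcal/mol. Next we have a reaction energy in electronic energy between the separate, relaxed molecules of the two sides at B3LYP-D3(BJ)/def2-TZVP//B3LYP-D3(BJ)/def2-SVP in the gas phase that comes to -2.4 kcal/mol. Then comes a reaction energy in electronic energy between the separate, relaxed molecules of the two sides at M06-2X/def2-TZVP//B3LYP-D3(BJ)/def2-SVP in the gas phase that comes to 2.4 kcal/mol. We add a reaction energy in electronic energy between the separate, relaxed molecules of the two sides at ωB97M-V/def2-TZVP//B3LYP-D3(BJ)/def2-SVP in the gas phase that comes to 4.8 kcal/mol. The row closes with a reaction energy in electronic energy between the separate, relaxed molecules of the two sides at ωB97X-D/6-311+G(d,p)//B3LYP-D3(BJ)/def2-SVP in the gas phase that comes to 5.4 kcal/mol.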